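Exam question: for the step `O=C[C:9]1=[CH:1][CH:3]=[CH:7][CH2:5][S:2]1>>O=C[C:9](/[CH:1]=[CH:3]\[CH:7]=[CH2:5])=[S:2]`, which bonds change, how high is the barrier, where does the transition state lie and what shape does the path take?

The aldehyde group sits on C9, and C9 is bonded to S2. The other ring neighbour of S2 is C5, the saturated methylene carbon, which is bonded to C7. C1, C3 and C7 each carry one hydrogen. The reactant has a six-membered ring. As drawn, S2-C5 breaks. On the right-hand side S2-C9 rises to a double bond, C5-C7 rises to a double bond and C3-C1 rises to a double bond, while C7-C3 drops to a single bond and C1-C9 drops to a single bond. The step drawn here, read from left to right, is a six-electron ring opening of a 2H-thiopyran, in which the bond from sulfur to the saturated ring carbon breaks, to an open-chain thiocarbonyl compound with a cis middle double bond.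

The forecaster reasoned that the scission of S2-C5 and the shift of the double bonds would be one single reorganization of the electrons. The forecaster concluded that the path would have one transition state and no intermediate. The forecaster argued that a thiocarbonyl group would be an intrinsically unstable kind of group, and it concluded that the open form would lie well above the ring. The forecaster reasoned that a concerted step going uphill should have a transition state resembling the product, so the transition state should be late. The forecaster thought that the weak sulfur-carbon single bond would keep the barrier from being very high, but it reasoned that the uphill energy balance would push the barrier up.

For the energies along the path, unless something else is named, an energy here is an electronic energy at B3LYP-D3(BJ)/def2-SVP in the gas phase and a barrier is counted from the minimum at the reactant end of the path. The charges are IAO charges and the bond orders are of Wiberg's kind, in the IAO basis.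

The bond to look at is S2-C5: the point at 4% of the stretch of the path in which the bonds change has an electronic energy at B3LYP-D3(BJ)/def2-SVP in the gas phase of 6.7 kcal/mol above the minimum at the reactant end of the path, with 1.95 Å for S2-C5 (bond order 0.94). How far along the stretch does S2-C5 reach its midpoint? S2-C5 is half changed at 52% of the stretch of the path in which the bonds change.

Where does the transition state lie? The transition state is reached at 71% of that stretch. The blind forecast that the transition state would be late holds: judged by how far the bond change has come at the transition state, 75% (under 40% early, over 60% late), the transition state is late; the per cent of the stretch says where it lies on the way, which is another measure.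

How high does the path climb? The calculation gives a barrier of 31.8 kcal/mol above the minimum at the reactant end of the path, in electronic energy at ωB97M-V/def2-TZVP//B3LYP-D3(BJ)/def2-SVP in the gas phase. The path's own figure is a barrier of 24.7 kcal/mol above the minimum at the reactant end of the path, in electronic energy at B3LYP-D3(BJ)/def2-SVP in the gas phase. The blind forecast of 32.0 kcal/mol for the barrier in electronic energy above the minimum at the reactant end of the path at B3LYP-D3(BJ)/def2-SVP in the gas phase lies 7.3 kcal/mol over the calculated value. As for the shape of the path, the blind forecast that the path would run in one stage holds: the path runs in one stage.

Look again at S2-C5: the point at 76% of the stretch of the path in which the bonds change has an electronic energy at B3LYP-D3(BJ)/def2-SVP in the gas phase of 24.6 kcal/mol above the minimum at the reactant end of the path, with 2.65 Å for S2-C5 (bond order 0.28). At 76% of that stretch the path is not yet at its end: the energy there lies 3.7 kcal/mol above the minimum at the product end of the path. The step has a 20.9 kcal/mol reaction energy between the minima at the two ends of the path, in electronic energy at B3LYP-D3(BJ)/def2-SVP in the gas phase.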